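`[O:6]=[C:7]([c:4]1ccccc1)[NH:5][c:1]1c(c(cc(c1)C(=O)O)OCc1ccccc1)C(=[O:3])c1ccccc1`
`O(c1ncc2c(n1)[nH]c(=[O:9])[c:13]([cH:12]2)[NH:15][C:8]([c:10]1c(ccc(c1)C(=O)OC)Cl)=[O:14])C`

A phenyl ring on the carbonyl carbon C7 and a substituted benzene ring on the nitrogen N5 sit beside the moving bond of `[O:6]=[C:7]([c:4]1ccccc1)[NH:5][c:1]1c(c(cc(c1)C(=O)O)OCc1ccccc1)C(=[O:3])c1ccccc1`, compound P. A chlorine-bearing benzene ring on the carbonyl carbon C8 and a fused ring system on the nitrogen N15 sit beside the moving bond of `O(c1ncc2c(n1)[nH]c(=[O:9])[c:13]([cH:12]2)[NH:15][C:8]([c:10]1c(ccc(c1)C(=O)OC)Cl)=[O:14])C`, compound Q. Your question was this: which of the pair has the higher barrier?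

The step, each time, is a rotation around the carbon-nitrogen bond of an N-aryl amide. The moving parts share their layout. Each nitrogen carries one hydrogen, H5 or H15, and one ring atom, C1 or C13, and each carbonyl carbon carries one oxygen, O6 or O14. Each ring on nitrogen also holds a further carbonyl oxygen at the neighbouring position: O3 belongs to a benzoyl group on the ring atom next to C1, and O9 sits on the ring carbon next to C13.

The differences begin at those same atoms. The phenyl ring of compound P joins through C4 and has no substituent, whereas in compound Q the ring atom next to C10 holds the chlorine. On the nitrogen side, compound P has a benzene ring, and compound Q has a pyridone ring fused to a pyrimidine ring.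

Both geometries and energies come from OrbMol v2, which is a neural network potential. Read the first drawing along the path. At the start C1 of compound P stands on the side of O6, and at the end H5 does. At the start C7-N5 of compound P is 1.37 Å, at the saddle point 1.44 Å, at the end 1.38 Å, and H5···O3 of compound P moves from 1.9 Å through 1.9 Å at the saddle to 3.2 Å. Now look at the bonds that hold the rings to the amide. C1-N5 of compound P turns as well on the way, and a turn about C7-C4 of compound P comes with the motion.

The second drawing follows the same order. C13 and H15 of compound Q trade places: C13 is on the side of O14 at the start, H15 at the end. At the transition state C13 and H15 of compound Q straddle the carbonyl plane and lean toward O14. The torsion angle O14-C8-N15-H15 of compound Q reads 67° at the transition state, against about 180° at the start and about -5° at the end, and at the saddle point the torsion angle O14-C8-N15-C13 of compound Q comes to -60°; it is about 0° at the start and about -165° at the end. C8-N15 of compound Q moves from 1.36 Å through 1.46 Å at the transition state to 1.38 Å, and H15···O9 of compound Q is 2.1 Å at the start, 3.7 Å at the saddle and 3.5 Å at the end. The angle sum at N15 of compound Q is 360° at the start, about 335° at the saddle point and 357° at the end, and the departure from flat about N15-C13 of compound Q is about 0° at the start, about 40° at the transition state and about 45° at the end. At the saddle point C8-O14 of compound Q comes to 1.20 Å; it is 1.21 Å at the start and 1.21 Å at the end, and at the transition state C8-C10 of compound Q comes to 1.49 Å; it is 1.50 Å at the start and 1.50 Å at the end. A turn about C10-C8 of compound Q comes with the motion, and the group joined through N15-C13 of compound Q turns as well.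

Gas-phase electronic energy is meant, counted from the starting minimum. On that scale the computation gives a 13.7 kcal/mol barrier for compound P and an 18.9 kcal/mol barrier for compound Q. One starting conformer of each molecule was followed. The second minimum of compound P sits 6.3 kcal/mol above the first, and the end of compound Q lies 6.9 kcal/mol above the start. The potential was trained to match ωB97M-V with def2-TZVPD. The same computation returns a return barrier of compound Q of 12.0 kcal/mol. Each molecule has a single located transition state here, and others may exist. That leaves your question to answer. Compound Q has the higher barrier, 5.2 kcal/mol above that of compound P. Remember the rest of each drawing: compound P carries a carboxylic acid and a benzyloxy group on its ring on nitrogen, and compound Q carries a methyl ester and a methoxy group on its rings. The molecules differ in more than the groups next to the axis.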